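How high is the barrier of the step `C=C[N:2]=[N+:5]=[N-:8].CCC/[CH:1]=[CH:7]/C>>C=C[N:2]1[N:5]=[N:8][C@@H:7](C)[C@@H:1]1CCC`, and from which starting point and in which kind of energy is that height counted?

In the azide, N2 carries a vinyl group, N5 stands between N2 and N8, and N8 is the open end. In the alkene, C1 bears a propyl group and C7 bears a methyl group, and the two carbons are joined by a trans double bond. N2-C1 and N8-C7 form, so a ring of five atoms closes: N2, N5, N8, C7 and C1. C1-C7 and N2-N5 each drop to a single bond.

As drawn, from left to right, this step is a 1,3-dipolar cycloaddition of an azide to an alkene.

The forecaster reasoned that the vinyl group on N2 would delocalize the azide's electrons and make it somewhat less reactive. Neither partner should carry a strongly withdrawing or donating group, and the frontier-orbital interaction should be weak. The two alkyl groups should also cost energy as the alkene carbons pyramidalize. All of this should push the barrier up. The forecaster expected the two new carbon-nitrogen bonds to release energy, but it reasoned that three adjacent nitrogens and the loss of the azide's delocalization would limit the gain.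

For what comes next, unless something else is named, an energy here is an electronic energy at ωB97M-V/def2-TZVP on geometries from B3LYP-D3(BJ)/def2-SVP in the gas phase and a barrier is counted from the separated molecules. The calculation finds a barrier that comes to 20.5 kcal/mol in electronic energy above the separated molecules at ωB97M-V/def2-TZVP//B3LYP-D3(BJ)/def2-SVP in the gas phase. The blind forecast of 25.0 kcal/mol for the barrier in electronic energy above the separated molecules at ωB97M-V/def2-TZVP//B3LYP-D3(BJ)/def2-SVP in the gas phase came out 4.5 kcal/mol too high.

With zero-point energy included, the step has a barrier that comes to 21.5 kcal/mol in electronic energy with zero-point energy above the separated molecules at ωB97M-V/def2-TZVP//B3LYP-D3(BJ)/def2-SVP in the gas phase. Enthalpy comes next, with a barrier that comes to 21.0 kcal/mol in enthalpy above the separated molecules at ωB97M-V/def2-TZVP//B3LYP-D3(BJ)/def2-SVP in the gas phase. Free energy brings a barrier that comes to 33.6 kcal/mol in free energy (harmonic, 1 atm) above the separated molecules at ωB97M-V/def2-TZVP//B3LYP-D3(BJ)/def2-SVP in the gas phase. Treating the low modes after Grimme gives a barrier that comes to 34.5 kcal/mol in free energy (low modes after Grimme, 1 atm) above the separated molecules at ωB97M-V/def2-TZVP//B3LYP-D3(BJ)/def2-SVP in the gas phase.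

The standard state of a free energy for dissolved molecules is the reference concentration at which each species is counted, in place of the reference pressure of a gas. On that reference the harmonic treatment gives a barrier that comes to 31.7 kcal/mol in free energy (harmonic, 1 M) above the separated molecules at ωB97M-V/def2-TZVP//B3LYP-D3(BJ)/def2-SVP in the gas phase. The low-mode treatment on the same reference gives a barrier that comes to 32.6 kcal/mol in free energy (low modes after Grimme, 1 M) above the separated molecules at ωB97M-V/def2-TZVP//B3LYP-D3(BJ)/def2-SVP in the gas phase.

The count can also start from the complex that the two partners form, and this start gives a barrier that comes to 24.1 kcal/mol in electronic energy above the complex of the two partners at ωB97M-V/def2-TZVP//B3LYP-D3(BJ)/def2-SVP in the gas phase. From the same complex, the low-mode free energy gives a barrier that comes to 26.3 kcal/mol in free energy (low modes after Grimme, 1 atm) above the complex of the two partners at ωB97M-V/def2-TZVP//B3LYP-D3(BJ)/def2-SVP in the gas phase. Counted from the complex of the two partners the barrier in electronic energy at B3LYP-D3(BJ)/def2-SVP in the gas phase is 4.6 kcal/mol higher than counted from the separated molecules. One caution: in a basis of this size each partner borrows the other's basis functions once the two are close, which lowers the complex and the transition state by a few kcal/mol against the separated molecules (basis-set superposition).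

Now to where the step leads. The two sides show a -34.9 kcal/mol reaction energy in electronic energy between the separate, relaxed molecules of the two sides at ωB97M-V/def2-TZVP//B3LYP-D3(BJ)/def2-SVP in the gas phase. The blind forecast of -20.0 kcal/mol for the reaction energy in electronic energy between the separate, relaxed molecules of the two sides at ωB97M-V/def2-TZVP//B3LYP-D3(BJ)/def2-SVP in the gas phase came out 14.9 kcal/mol too high. The path has a -28.2 kcal/mol reaction energy in electronic energy between the minima at the two ends of the path at ωB97M-V/def2-TZVP//B3LYP-D3(BJ)/def2-SVP in the gas phase. The same path shows a -24.2 kcal/mol reaction energy in electronic energy between the minima at the two ends of the path at B3LYP-D3(BJ)/def2-SVP in the gas phase.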